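A: On seeing `C=[C:7]1[CH-:6][C@:1]2(N)[CH2:5][C@:9]2(O)[N@H+:2]1C`, the forecaster thought of a fragmentation that would run in one direction. C6 carries the formal negative charge and is bonded to C1, a carbon of the three-membered ring. N2 carries the formal positive charge and is bonded to C9, the ring carbon with the hydroxyl group.

B: And the product?

A: `C=[C:7](/[CH:6]=[C:1](/N)[C:9](O)=[CH2:5])[NH:2]C`, an open chain. C1-C5 breaks and N2-C9 breaks, so both rings open and both formal charges vanish.

B: What did the forecaster make of that?

A: The forecaster reasoned that the opening of two rings, the loss of both charges and the new conjugation should all push the same way. It reasoned that so large a driving force should give an early transition state and a low barrier.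

B: And the two lengths?

A: The forecaster argued that the pair on C6 should act directly on C1-C5, so it expected that bond to be clearly stretched at the saddle point. The forecaster pictured N2-C9 as stretched too, and it expected the hydroxyl group on C9 to support the departure of N2.

B: Then to the optimised structures. Where does C1-C5 start out?

A: The computed path begins with a C1-C5 distance of 1.54 Å at the reactant end of the path, and the saddle point has a C1-C5 distance of 1.96 Å at the transition state. On this length, the forecast of 1.95 Å for C1-C5 is 0.01 Å shorter than the calculated value and counts as a hit.

B: What about the bond to nitrogen?

A: There the calculation finds an N2-C9 distance of 1.49 Å at the reactant end of the path and an N2-C9 distance of 1.57 Å at the transition state. The forecast of 1.75 Å for N2-C9 is 0.18 Å longer than the calculated value.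

B: Lengths are one measure of the saddle point. How far have the bonds changed electronically?

A: A convention before that: the bond orders are of Wiberg's kind, in the IAO basis and the charges are IAO charges, at B3LYP-D3(BJ)/def2-SVP. In those terms C1-C5 has covered 42% of the way to its product bond order at the transition state, and N2-C9 has covered 13% of the way to its product bond order.

B: Do the neighbouring bonds respond?

A: The optimised saddle point shows a bond order of 1.29 for C1-C6 and a bond order of 1.02 for C9-C5. The reacting atoms form a ring of six atoms there.

B: Does charge collect on the methylene carbon?

A: C5 has a charge of -0.32 e on C5 at the reactant end of the path and a charge of -0.51 e on C5 at the transition state.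

B: And the mean over both breaking bonds?

A: As computed, the two breaking bonds have made 27% of their change in bond order on average. Regarding the place of the saddle point on the path: the blind forecast that the transition state would be early holds: the transition state is early.

B: That leaves the energies. Under which convention?

A: Throughout, energies are given in electronic energy at ωB97M-V/def2-TZVP//B3LYP-D3(BJ)/def2-SVP in the gas phase, unless something else is named, and a barrier is counted from the minimum at the reactant end of the path. The far end of the path comes with a reaction energy of -45.1 kcal/mol in electronic energy between the minima at the two ends of the path at ωB97M-V/def2-TZVP//B3LYP-D3(BJ)/def2-SVP in the gas phase.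

B: How high is the climb?

A: The calculation gives a barrier of 13.4 kcal/mol in electronic energy above the minimum at the reactant end of the path at ωB97M-V/def2-TZVP//B3LYP-D3(BJ)/def2-SVP in the gas phase. Set against that number, the blind forecast of 7.0 kcal/mol for the barrier in electronic energy above the minimum at the reactant end of the path at ωB97M-V/def2-TZVP//B3LYP-D3(BJ)/def2-SVP in the gas phase lies 6.4 kcal/mol under the calculated value.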